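`[CH:7]#[N+:8][S-:6].C[C:9](C)=[CH:4]CC#N>>C[C:9]1(C)[CH:7]=[N:8][S:6][C@@H:4]1CC#N`

`FC(F)[C:7]#[N+:8][S-:6].C[C:9](C)=[CH:4]CC#N>>C[C:9]1(C)[C:7](C(F)F)=[N:8][S:6][C@H:4]1CC#N`

Read from left to right, both reactions drawn here are of one class: each is a 1,3-dipolar cycloaddition of a nitrile sulfide to an alkene.

The hydrogen member and the difluoromethyl member share one alkene partner: C9 carries two methyl groups, and C4, at the other end of the double bond, carries a hydrogen and a cyanomethyl group. The cyano group of that chain stands apart from the reacting atoms. In each member this alkene meets a nitrile sulfide, a chain of C7, N8 and S6 drawn with a triple bond between C7 and N8, a formal positive charge on N8 and a formal negative charge on S6. In both reactions C7-C9 forms and S6-C4 forms. C9-C4 drops to a single bond, while C7-N8, drawn triple in the reactant, is drawn double in the product. No bond is drawn as breaking. The members differ at one position, the group on C7: a hydrogen in the hydrogen member, a difluoromethyl group in the difluoromethyl member. That group therefore sits directly on an atom that takes up a new bond, and its own bond to C7 is drawn unchanged. Each product is a five-membered ring of three carbons, one nitrogen and one sulfur. In that ring N8 is bonded to S6 and double-bonded to C7, C9 retains its two methyl groups, C4 its cyanomethyl group, and C7 its hydrogen or difluoromethyl group.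

The barriers are given in electronic energy, in the gas phase; the two barriers have the same kind of zero: the separated molecules; each structure is the one optimised at B3LYP-D3(BJ)/def2-SVP, whatever the level of its energy; a gap is called only where it is larger than 1.0 kcal/mol. At M06-2X/def2-TZVP the barrier is 11.4 kcal/mol for the hydrogen member and 9.2 kcal/mol for the difluoromethyl member; the difluoromethyl member's is the lower by 2.2 kcal/mol. For the hydrogen member the barrier at ωB97M-V/def2-TZVP is 10.6 kcal/mol, for the difluoromethyl member it is 8.1 kcal/mol; the difluoromethyl member's is the lower by 2.5 kcal/mol. Between M06-2X/def2-TZVP and ωB97M-V/def2-TZVP the two barriers move by -0.8 kcal/mol (the hydrogen member) and -1.1 kcal/mol (the difluoromethyl member); with its sign, as the difluoromethyl member's barrier less the hydrogen member's, the gap reads -2.2 kcal/mol and then -2.5 kcal/mol: a move of 0.3 kcal/mol. With 1,039 pairs of 586 reactions of this class counted, a gap moves by 0.3 kcal/mol in the median where a barrier moves by 1.3 kcal/mol (sizes alone), and by 0.5 kcal/mol or less in eight pairs of ten; among the 696 pairs with a called gap at M06-2X/def2-TZVP the order is the same at ωB97M-V/def2-TZVP for 641, the other way round for none and too close to call for 55; this pair is one of those counted. If a further pair of this class is in question, the gap at M06-2X/def2-TZVP stands for the gap at ωB97M-V/def2-TZVP, give or take 0.5 kcal/mol in eight cases of ten; a barrier by itself moves by 1.3 kcal/mol in the median, at least twice as far as a gap (0.3 kcal/mol); these numbers are on the change of level alone, not on how true either level is. With 0.3 kcal/mol, the move of this pair's gap lies within the allowance of 0.5 kcal/mol; the order of the two holds, with the difluoromethyl member the lower at M06-2X/def2-TZVP as at ωB97M-V/def2-TZVP.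

How often such an estimate holds was counted on some computed cases of the class; for further cases it may hold less often.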